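Next to the reacting atoms of `CCC(=O)[C:7]1=[C:2](OC)[CH2:4][N:3]=[N:9][CH2:6]1>>CCC(=O)[C:7]([C:2](OC)=[CH2:4])=[CH2:6].[N:3]#[N:9]` sit two groups: a methoxy group on C2 and a propanoyl group, a ketone attached through its carbonyl carbon, on C7. The step drawn here, read from left to right, is a retro-Diels-Alder loss of dinitrogen from a 3,6-dihydropyridazine to a diene. The reactant is a six-membered ring of four carbon atoms and two adjacent nitrogen atoms, and it holds two double bonds. These join C7 to C2 and N3 to N9. The methylene carbon C4 lies between C2 and N3, and the methylene carbon C6 lies between C7 and N9. The product side holds two molecules: dinitrogen, `[N:3]#[N:9]`, and the open-chain diene `[CH2:4]=[C:2](OC)[C:7](=[CH2:6])C(=O)CC`, with C4 and C6 as its two methylene ends. C4-N3 breaks and C6-N9 breaks, and these are the two bonds lost; no pair of atoms that was apart in the ring becomes bonded. Within the carbon chain, C4-C2 rises to a double bond, C7-C6 rises to a double bond, and C2-C7 drops to a single bond. The two nitrogen atoms leave as one molecule, and N9-N3, drawn double in the ring, is drawn triple on the product side. Electronic energies in the gas phase are used throughout; by reaction energy is meant the difference between the separate, relaxed molecules of the two sides; one set of geometries, optimised at B3LYP-D3(BJ)/def2-SVP, serves both levels. From B3LYP-D3(BJ)/def2-SVP to B3LYP-D3(BJ)/def2-TZVP this step's reaction energy goes from -28.6 kcal/mol to -35.2 kcal/mol: the reaction energy shifts by -6.6 kcal/mol. Over 345 counted steps of this class, shifts run from -6.6 kcal/mol to -5.5 kcal/mol in eight cases of ten, with a median of -6.1 kcal/mol; this step, one of those counted, lies at the lower end of that span. Given a further step of the class, its reaction energy at B3LYP-D3(BJ)/def2-SVP less 6.1 kcal/mol stands for the one at B3LYP-D3(BJ)/def2-TZVP, with a margin of 0.6 kcal/mol, as far as that span reaches from the median; what the margin covers is the shift's spread among the counted steps, not the error of either level. On this step: -28.6 kcal/mol less 6.1 kcal/mol gives -34.7 kcal/mol, against -35.2 kcal/mol at B3LYP-D3(BJ)/def2-TZVP, a gap of 0.5 kcal/mol, inside the margin.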